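Let us put the reactant on the board, `C[C:9](C)=[CH:5][C:3](=[O:6])[NH:7]C`, and read it as drawn. C3 is the carbonyl carbon: it carries O6, the nitrogen N7 and the vinylic carbon C5. N7 bears a methyl group and one hydrogen. C5 is doubly bonded to C9, and C9 holds two methyl groups. In the product, `C[C:9](C)([CH:5]=[C:3]=[O:6])[NH:7]C`, the nitrogen sits on C9 beside those two methyl groups, and C5, C3 and O6 stand in a cumulated row.

So the bookkeeping is short. N7-C9 forms and N7-C3 breaks. C9-C5 drops to a single bond, while C3-C5 rises to a double bond. The atoms N7, C3, C5 and C9 close a four-membered ring at the transition state, and O6 stays outside that ring.

What would one expect from the structures alone? A forecaster reasoned that a nitrogen migrating across a four-centre array is electronically unfavourable, so it expected a very high barrier. It reasoned that the amide gives up its conjugation and ends as a reactive ketene, and that the two methyl groups on C9 should not make up for this. The forecaster judged the step to be strongly endothermic, so the transition state should be late. It thought that the nitrogen would have to leave the amide arrangement before reaching C9, so N7-C3 should change before N7-C9. The forecaster pictured no intermediate, and the migration should run in one stage.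

Now we walk the path. Our conventions come in two parts: barriers are counted from the minimum at the reactant end of the path; unless something else is named they are given in electronic energy, in the gas phase, at B3LYP-D3(BJ)/def2-SVP; and bond orders are Wiberg bond orders in the IAO basis.

We start at the reactant end of the stretch and look at where the nitrogen stands between its two carbons: at 1% of the stretch of the path in which the bonds change the electronic energy at B3LYP-D3(BJ)/def2-SVP in the gas phase is 34.5 kcal/mol above the minimum at the reactant end of the path, with N7-C9 at 2.49 Å (bond order 0.05), N7-C3 at 1.41 Å (1.10).

Where does the top lie? The calculation places it so that the transition state comes at 33% of the stretch of the path in which the bonds change. For the height of that top we have a barrier of 56.1 kcal/mol in electronic energy above the minimum at the reactant end of the path at B3LYP-D3(BJ)/def2-SVP in the gas phase. Beside it, on the same geometry, stands a barrier of 56.4 kcal/mol in electronic energy above the minimum at the reactant end of the path at ωB97M-V/def2-TZVP//B3LYP-D3(BJ)/def2-SVP in the gas phase. As for that height, the blind forecast of 55.0 kcal/mol for the barrier in electronic energy above the minimum at the reactant end of the path at B3LYP-D3(BJ)/def2-SVP in the gas phase came out 1.1 kcal/mol too low, which counts as a hit.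

How do the two nitrogen bonds compare at the top? In the optimised saddle point, at the transition state, N7-C9 is further along than N7-C3. Concerning the position of the top, the blind forecast that the transition state would be late does not hold: judged by how far the bond changes have come, the transition state is early.

Next we ask where each of the two bonds passes the midpoint of its change. On the forming side, N7-C9 reaches half of its change at 34% of the stretch of the path in which the bonds change. On the breaking side, N7-C3 reaches half of its change at 54% of that stretch. On the sequence: the blind forecast that N7-C3 would change before N7-C9 along the path has the numbers leaning against it: they put N7-C9 ahead, though not by enough on every measure for a firm call.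

Then we go to the product end and look again at the nitrogen and its two carbons: at 99% of the stretch of the path in which the bonds change the electronic energy at B3LYP-D3(BJ)/def2-SVP in the gas phase is 31.6 kcal/mol above the minimum at the reactant end of the path, with N7-C9 at 1.49 Å (bond order 0.95), N7-C3 at 2.32 Å (0.11).

What remains is the shape of the whole path. The blind forecast that the path would run in one stage holds: along the path the bonds change in one stage.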